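What do the drawn structures say about the reacting atoms? In `C/[CH:6]=[CH:7]\N` the two alkene carbons are C6 and C7. C6 bears a methyl group and C7 bears the amino group. In `C[CH2:2][CH:4]=O` the methylene carbon C2 carries a methyl group and is bonded to the formyl carbon C4, which carries the carbonyl oxygen. The product `C[C@@H:6]([C@@H:7](N)[CH:4]=O)[CH2:2]C` is one molecule.

Which bonds have to change? Set the reactants beside the product. C2-C6 forms and C4-C7 forms, while C2-C4 breaks. The double bond C7-C6 drops to a single bond. The four atoms C2, C4, C7 and C6 make up a ring of four at the saddle point, so the alkene is formally inserted into a carbon-carbon single bond of the aldehyde.

What would one say without any number? The forecaster reasoned that adding a single bond across a double bond in a four-membered arrangement should be an unfavourable process for closed shells. It reasoned that the aldehyde bond would be partly split into an acyl-like and an ethyl-like fragment. The forecaster judged that the amino group would polarise the alkene the opposite way from what this pairing of atoms needs, so that no ionic help should be expected. The forecaster thought that the substituents would only steady some radical character on the alkene carbons. The forecaster concluded that the barrier should be very high. On geometry, the forecaster expected the breaking bond to be stretched well beyond a single bond and expected the contact of the ethyl carbon with the alkene to be longer still. It expected that, by bond-order change, the cleavage would be further along than that contact.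

How long are the three bonds at the saddle point? The calculation gives C2-C6 at 2.33 Å and C4-C7 at 1.66 Å and C2-C4 at 1.97 Å at the transition state. On the forming bond of the ethyl carbon: the forecast of 2.25 Å for C2-C6 was 0.08 Å too short, which counts as a hit. On the breaking bond: the forecast of 2.15 Å for C2-C4 was 0.18 Å too long.

Lengths alone do not say how far a bond has changed, so a definition is needed: by bond order is meant the Wiberg bond order in the IAO basis, by charge the IAO charge, at B3LYP-D3(BJ)/def2-SVP on the data set's geometries. The calculation then gives C4-C7 with a bond order of 0.71 at the transition state, C2-C4 with a bond order of 0.51 and C2-C6 with a bond order of 0.28. What remains of the alkene bond? The calculation gives C7-C6 with a bond order of 1.11. On how far each has come: C4-C7 stands at 74% of its change in bond order, and C2-C4 stands at 49% of its change in bond order. For the third bond, C2-C6 stands at 28% of its change in bond order. Comparing the two forming bonds, at the transition state, C4-C7 is further along than C2-C6. Comparing the acyl bond with the breaking one, at the transition state, C4-C7 is further along than C2-C4. On cleavage against the ethyl contact: the blind forecast that C2-C4 would be further along than C2-C6 at the transition state has the numbers leaning in its favour: they put C2-C4 ahead, though not by enough on every measure for a firm call. Which side does the saddle point look like? By the calculation, the three forming and breaking bonds have made 50% of their change in bond order on average at the transition state, and the saddle point is central.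

Is charge built up on the ring atoms? The calculation gives C2 with a charge of -0.30 e at the transition state and C4 with a charge of 0.19 e. On the alkene carbons it gives C7 with a charge of -0.05 e and C6 with a charge of 0.02 e.

Only now the energies, and their convention has to be fixed: barriers are counted from the separate reactants, each as the data set optimised it on its own; unless something else is named they are given in electronic energy, in the gas phase, at B3LYP-D3/TZVP. The RGD1 data set gives the energies, at B3LYP-D3/TZVP; ours, on the set's geometries, are the bond orders and charges, at B3LYP-D3(BJ)/def2-SVP; the set assigned the saddle point to this reaction with a trained classifier, and it reports no path followed from it at a DFT level. How high is the climb? The calculation gives a barrier in electronic energy at B3LYP-D3/TZVP in the gas phase (above the separate reactants, each as the data set optimised it on its own) that comes to 66.7 kcal/mol. On that height: the blind forecast of 72.0 kcal/mol for the barrier in electronic energy at B3LYP-D3/TZVP in the gas phase (above the separate reactants, each as the data set optimised it on its own) was 5.3 kcal/mol too high. How do the two sides compare? The calculation gives a reaction energy of -14.9 kcal/mol in electronic energy at B3LYP-D3/TZVP in the gas phase (between the molecules of the two sides, each as the data set optimised it on its own). For the way back the calculation gives an 81.6 kcal/mol reverse barrier in electronic energy at B3LYP-D3/TZVP in the gas phase (above the product as the data set optimised it on its own).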